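Bonds to make and break, by atom label, in this step: `[cH:1]1[cH:5][cH:3][n:9][n:2][cH:4]1.COB(OC)/[CH:11]=[CH:8]/C>>COB(OC)[C@H:11]1[C@H:4]2[CH:1]=[CH:5][C@H:3]([N:9]=[N:2]2)[C@@H:8]1C`. As drawn, from left to right, this step is a Diels-Alder reaction of an azine with an alkene or allene.

Two bonds form, C3-C8 and C4-C11, and none breaks. The left side has two molecules. One is pyridazine, `[cH:1]1[cH:5][cH:3][n:9][n:2][cH:4]1`, a six-membered ring with two adjacent nitrogens. Those nitrogens are N9 and N2. C3 and C4 carry one hydrogen each and stand opposite one another in that ring. The other molecule is a boronic ester, `C/[CH:8]=[CH:11]/B(OC)OC`, an open-chain alkene whose double bond is C8-C11, drawn E. C11 carries the boron, which bears two methoxy groups, and C8 carries a methyl group. The right side has one molecule, `COB(OC)[C@@H:11]1[C@@H:8](C)[C@@H:3]2[CH:5]=[CH:1][C@H:4]1[N:2]=[N:9]2`, a bicycle with C3 and C4 as its bridgeheads and three bridges of two atoms each: C1 and C5, N9 and N2, C8 and C11. It is drawn with defined stereocentres at C3, C4, C8 and C11. C8-C11 drops to a single bond. N9-N2 rises to a double bond, and C1-C5 rises to a double bond as well. C3-N9, N2-C4, C5-C3 and C1-C4 each drop to a single bond.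

Everything here is at B3LYP-D3(BJ)/def2-SVP in the gas phase, the geometries and harmonic frequencies too; each reaction energy is the difference between the separate, relaxed molecules of the two sides: what the product side has, less what the reactant side has; throughout this class two molecules become one. For this step the calculation gives a reaction energy of -5.1 kcal/mol in electronic energy and of -1.3 kcal/mol with zero-point energy: its correction is +3.8 kcal/mol. Zero-point energy is what vibrations hold even at absolute zero; one molecule made from two has more vibrations than the two had together. Over 22,029 computed steps of every class in which two molecules become one (up to 28 non-hydrogen atoms), the middle one of the corrections is +4.5 kcal/mol; four in five stay between +3.4 kcal/mol and +5.6 kcal/mol; where no class is known, add 4.5 kcal/mol to the electronic reaction energy and keep a margin of 1.1 kcal/mol. That margin comes from the classes counted, most of them cycloadditions, and holds less often outside them. Among 586 counted steps of this class the median correction is +4.1 kcal/mol; +3.6 kcal/mol to +4.6 kcal/mol holds four in five; the step told here stands inside that range. Knowing the class sharpens the estimate: add 4.1 kcal/mol to the electronic reaction energy of a further step to reach the one with zero-point energy, margin 0.5 kcal/mol, as far as that range reaches from the median; what the margin covers is the correction's spread, not the error of a reaction energy. For this step the coarser estimate is -0.6 kcal/mol, the computed value -1.3 kcal/mol: 0.7 kcal/mol away, inside the coarser rule's margin of 1.1 kcal/mol. By the class's median, -5.1 kcal/mol plus 4.1 kcal/mol, the estimate for this step is -1.0 kcal/mol: a gap of 0.3 kcal/mol to the computed -1.3 kcal/mol, inside the class's margin of 0.5 kcal/mol; on this step the class's rule is the closer of the two.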